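How high is the barrier of this step, when one saddle point can be quoted as several numbers?

Start with the drawing: `CC(=O)N[c:1]1o[cH:2][cH:9][cH:4]1.FC[CH:5]=[O:6]>>CC(=O)N[C@:1]12O[C@H:2]([CH:9]=[CH:4]1)[O:6][C@H:5]2CF`. C1 of the five-membered ring carries the acetamide nitrogen and sits next to the ring oxygen. C2 sits on the other side of that oxygen and bears only hydrogen. C5 is the aldehyde carbon, with a fluoromethyl group on it, and O6 is its oxygen. The bonds C1-C5 and C2-O6 form. C4-C9 rises to a double bond, and C1-C4, C9-C2 and C5-O6 each drop to a single bond. As drawn, from left to right, this step is a hetero-Diels-Alder reaction of a diene with a heterodienophile.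

From the structures alone, the forecaster reasoned that the amide group on C1 should make the ring a better diene. It reasoned that the fluorine should make the carbonyl carbon more electrophilic. Against that, one would expect a cost for giving up the ring's stabilisation. The forecaster judged a carbonyl group a poor dienophile as well. One would therefore expect a barrier somewhat under that of an unsubstituted ring with a plain aldehyde. The forecaster argued that the step would trade two pi bonds for two sigma bonds in a bridged frame. It expected the amide nitrogen's lost conjugation with the ring to cost a little more. It expected a negative electronic reaction energy.

Now to the calculation. Unless something else is named, an energy here is an electronic energy at ωB97M-V/def2-TZVP on geometries from B3LYP-D3(BJ)/def2-SVP in the gas phase and a barrier is counted from the separated molecules. On that footing the step has a barrier of 19.1 kcal/mol at ωB97M-V/def2-TZVP//B3LYP-D3(BJ)/def2-SVP in the gas phase, in electronic energy, above the separated molecules. The blind forecast of 21.0 kcal/mol for the barrier in electronic energy above the separated molecules at ωB97M-V/def2-TZVP//B3LYP-D3(BJ)/def2-SVP in the gas phase lies 1.9 kcal/mol over the calculated value and counts as a hit.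

Let us walk through the kinds of energy. The first correction brings a barrier of 21.2 kcal/mol at ωB97M-V/def2-TZVP//B3LYP-D3(BJ)/def2-SVP in the gas phase, in electronic energy with zero-point energy, above the separated molecules. Enthalpy comes next, with a barrier of 20.1 kcal/mol at ωB97M-V/def2-TZVP//B3LYP-D3(BJ)/def2-SVP in the gas phase, in enthalpy, above the separated molecules. Harmonic free energy then brings a barrier of 34.7 kcal/mol at ωB97M-V/def2-TZVP//B3LYP-D3(BJ)/def2-SVP in the gas phase, in free energy (harmonic, 1 atm), above the separated molecules. The treatment of low modes after Grimme gives each vibration an entropy between that of a harmonic oscillator and that of a free rotor, the softer vibration lying closer to the rotor, while zero-point energy and enthalpy stay harmonic. That treatment gives a barrier of 35.0 kcal/mol at ωB97M-V/def2-TZVP//B3LYP-D3(BJ)/def2-SVP in the gas phase, in free energy (low modes after Grimme, 1 atm), above the separated molecules. The standard state comes next, with a barrier of 32.8 kcal/mol at ωB97M-V/def2-TZVP//B3LYP-D3(BJ)/def2-SVP in the gas phase, in free energy (harmonic, 1 M), above the separated molecules. The low-mode count under that standard state stands at a barrier of 33.1 kcal/mol at ωB97M-V/def2-TZVP//B3LYP-D3(BJ)/def2-SVP in the gas phase, in free energy (low modes after Grimme, 1 M), above the separated molecules.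

So far every count began at the separated molecules. The other start is the complex of the two partners, the minimum at the reactant end of the path. From that minimum the step has a barrier of 25.7 kcal/mol at ωB97M-V/def2-TZVP//B3LYP-D3(BJ)/def2-SVP in the gas phase, in electronic energy, above the complex of the two partners. In free energy, the same start brings a barrier of 29.3 kcal/mol at ωB97M-V/def2-TZVP//B3LYP-D3(BJ)/def2-SVP in the gas phase, in free energy (harmonic, 1 M), above the complex of the two partners.

What remains is where the step leads. The step ends with a -4.0 kcal/mol reaction energy at ωB97M-V/def2-TZVP//B3LYP-D3(BJ)/def2-SVP in the gas phase, in electronic energy, between the separate, relaxed molecules of the two sides. The blind forecast of -8.0 kcal/mol for the reaction energy in electronic energy between the separate, relaxed molecules of the two sides at ωB97M-V/def2-TZVP//B3LYP-D3(BJ)/def2-SVP in the gas phase lies 4.0 kcal/mol under the calculated value. The path itself has a 2.7 kcal/mol reaction energy at ωB97M-V/def2-TZVP//B3LYP-D3(BJ)/def2-SVP in the gas phase, in electronic energy, between the minima at the two ends of the path. The same two minima show a 10.0 kcal/mol reaction energy at B3LYP-D3(BJ)/def2-SVP in the gas phase, in electronic energy, between the minima at the two ends of the path.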